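I start with what the forecaster had in view: the drawn structures, the list of changing bonds, the level and the medium. No energy, no length, no bond order. Only this: `C[C@:1](c1cccnc1)([CH2:2][CH:8]=[CH2:9])[CH:3]=[CH2:6]>>C/[C:1](c1cccnc1)=[CH:3]\[CH2:6][CH2:9][CH:8]=[CH2:2]`.

I read the structure myself. C1 is a quaternary carbon. It carries a methyl group, a pyridyl ring, an allyl chain through C2, C8 and C9, and a vinyl group through C3 and C6. C2-C1 breaks. C9-C6 forms. The drawn double bonds move over, and the product has its new alkene next to the pyridyl ring. The reacting atoms form a ring of six at the saddle point, a chair.

Now the forecaster's reasoning. The forecaster reasoned that stretching the bond at the quaternary centre would relieve the reactant, which should bring the barrier down. It reasoned that the pyridyl ring would stabilise the transition state, since C1 was expected to take on allylic radical character. Both effects should place the barrier under that of an unsubstituted hexadiene, in the forecaster's view. The forecaster argued that the ring on C1 would open the transition state up. It expected C2-C1 to be stretched beyond a single bond, and it expected C9-C6 to be the longer of the two distances. The forecaster judged that making and breaking would both be about midway, so the transition state should be central.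

On to the calculation. I take geometry before energy. The bond that breaks starts with C2-C1 at 1.57 Å at the reactant end of the path. At the saddle point the optimised structure has C2-C1 at 2.15 Å at the transition state. The forecast of 2.15 Å for C2-C1 is exactly the calculated value and counts as a hit. Next the new bond, and here I find C9-C6 at 2.22 Å. For this distance, the forecast of 2.35 Å for C9-C6 is 0.13 Å longer than the calculated value and counts as a hit. The saddle point carries a single imaginary frequency of 461i cm-1.

How far have the bonds come? One convention before that: charges are IAO charges and bond orders are Wiberg bond orders in the IAO basis, at B3LYP-D3(BJ)/def2-SVP. The computed values are a bond order of 0.42 for C2-C1 at the transition state and a bond order of 0.38 for C9-C6. As an average, the two forming and breaking bonds have made 47% of their change in bond order on average. Along the path the bonds change in one stage. On the position along the path, the blind forecast that the transition state would be central holds: this is a central transition state.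

Does the medium matter for the climb? I fix the convention for energies: energies are given in free energy (harmonic, 1 atm) at ωB97M-V/def2-TZVP//B3LYP-D3(BJ)/def2-SVP in the gas phase, unless something else is named, and a barrier is counted from the reactant at its lowest located minimum. In the polar medium, going from the gas phase to the SMD (solvation model based on density) continuum model of acetonitrile at B3LYP-D3(BJ)/def2-SVP, in electronic energy, moves the barrier, counted from the reactant at its lowest located minimum, by 0.8 kcal/mol, which counts as about the same. The reaction itself has a reaction energy in free energy (harmonic, 1 atm) between the separate, relaxed molecules of the two sides at ωB97M-V/def2-TZVP//B3LYP-D3(BJ)/def2-SVP in the gas phase that comes to -4.7 kcal/mol. What remains is the height of the saddle point, and the calculation gives a 37.0 kcal/mol barrier in free energy (harmonic, 1 atm) above the reactant at its lowest located minimum at ωB97M-V/def2-TZVP//B3LYP-D3(BJ)/def2-SVP in the gas phase. The blind forecast of 29.0 kcal/mol for the barrier in free energy (harmonic, 1 atm) above the reactant at its lowest located minimum at ωB97M-V/def2-TZVP//B3LYP-D3(BJ)/def2-SVP in the gas phase lies 8.0 kcal/mol under the calculated value.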